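What does one have to go on here? The forecaster had the structures and the bonds that change, and it had no number from the calculation: no energy, no length, no bond order. The reaction as drawn is `Clc1ccccc1[C:5]([CH:10]=[C:6]=[O:4])=[O:8].C[C:1](C(F)(F)F)=[O:7]>>C[C@@:1]1(C(F)(F)F)[O:8][C:5](c2ccccc2Cl)=[CH:10][C:6](=[O:4])[O:7]1`. As drawn, from left to right, this step is a [4+2] cycloaddition of an alpha-oxoketene with a carbonyl compound to a 1,3-dioxin-4-one. Partner A is `[O:4]=[C:6]=[CH:10][C:5](=[O:8])c1ccccc1Cl`, which bears O4, C5, C6, O8 and C10, and partner B is `C[C:1](=[O:7])C(F)(F)F`, which bears C1 and O7.

Start with what the drawing alone shows. In partner B, O7 is double-bonded to C1, and C1 carries a methyl group and a trifluoromethyl group. In partner A, O8 is double-bonded to C5, C5 carries a chlorophenyl ring, C10 joins C5 to C6, and C6 is double-bonded to O4. Two bonds must form, O8-C1 and C6-O7. In the same step C5-C10 rises to a double bond, while O8-C5, C1-O7 and C10-C6 each drop to a single bond. The drawn product holds a new ring of six members.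

How far along should each bond be at the transition state, and what should it cost to get there? The forecaster reasoned that C6 would be the most electrophilic site. It expected the lone pair of O7 to attack there first, so that C6-O7 would be the shorter of the two forming bonds. The forecaster reasoned that O8-C1 would lag, with O8 a weak nucleophile and C1 a tertiary center. The trifluoromethyl group should make C1 unusually electrophilic and pull that second bond somewhat closer. The forecaster judged the ketene reactive and the ketone a good partner, and it guessed a barrier from those two points. The forecaster pictured a central transition state, with one bond largely formed and the other still long.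

The first thing to establish is the height of the climb. What follows is electronic energy at PBE0-D3(BJ)/def2-TZVP on geometries from B3LYP-D3(BJ)/def2-SVP in the gas phase wherever nothing else is named, with each barrier counted from the complex of the two partners. The calculation gives a barrier of 6.3 kcal/mol in electronic energy above the complex of the two partners at PBE0-D3(BJ)/def2-TZVP//B3LYP-D3(BJ)/def2-SVP in the gas phase. The blind forecast of 17.0 kcal/mol for the barrier in electronic energy above the complex of the two partners at PBE0-D3(BJ)/def2-TZVP//B3LYP-D3(BJ)/def2-SVP in the gas phase lies 10.7 kcal/mol over the calculated value.

How does the path end? The minima at its two ends are separated by a reaction energy in electronic energy between the minima at the two ends of the path at PBE0-D3(BJ)/def2-TZVP//B3LYP-D3(BJ)/def2-SVP in the gas phase that comes to -27.1 kcal/mol.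

Which orbitals face each other across the two partners? Partner A has the HOMO of partner A at -7.1 eV at B3LYP-D3(BJ)/def2-SVP and the LUMO of partner A at -1.9 eV at B3LYP-D3(BJ)/def2-SVP. Partner B has the HOMO of partner B at -7.9 eV at B3LYP-D3(BJ)/def2-SVP and the LUMO of partner B at -1.7 eV at B3LYP-D3(BJ)/def2-SVP. The gap from the HOMO of partner A to the LUMO of partner B at B3LYP-D3(BJ)/def2-SVP, 5.5 eV, is smaller than the gap from the HOMO of partner B to the LUMO of partner A at B3LYP-D3(BJ)/def2-SVP, 5.9 eV.

Next comes the geometry of the saddle point, one new bond at a time. The optimised structure has C6-O7 at 2.05 Å at the transition state. The forecast of 1.85 Å for C6-O7 is 0.20 Å shorter than the calculated value. The second new bond stands at O8-C1 at 2.04 Å. The forecast of 2.35 Å for O8-C1 is 0.31 Å longer than the calculated value. For scale, the finished ring has O8-C1 at 1.42 Å at the product end of the path and C6-O7 at 1.39 Å.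

A distance does not yet say how much bond is present. By bond order is meant the Wiberg bond order in the IAO basis, by charge the IAO charge, at B3LYP-D3(BJ)/def2-SVP. What happens to the charge on the carbonyl of partner B? On its oxygen the calculation sets a charge of -0.38 e on O7 at the reactant end of the path beside a charge of -0.43 e on O7 at the transition state. On its carbon stand a charge of 0.36 e on C1 at the reactant end of the path and a charge of 0.38 e on C1 at the transition state.

And the bonds themselves? The saddle point carries a bond order of 0.24 for O8-C1 and a bond order of 0.23 for C6-O7. Among the bonds present from the start, it has a bond order of 1.61 for C1-O7, a bond order of 1.53 for O8-C5 and a bond order of 1.41 for C10-C6. The bond between the former acyl carbon and C10 comes with a bond order of 1.26 for C5-C10.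

Does anything pause along the way? The path runs in one stage, and along the path O8-C1 and C6-O7 change together. How far have the new bonds come at the top? O8-C1 has covered 25% of the way to its product bond order at the transition state, and C6-O7 has covered 23% of the way to its product bond order. The two forming bonds have made 24% of their change in bond order on average, with a synchronicity of 0.96 at the transition state. The blind forecast that the transition state would be central does not hold: the transition state is early.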